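Question: what happens along the path of the step `CC(=O)O/[CH:5]=[CH:4]/[CH:1]=[CH:3]/COC[CH:2]=[CH2:8]>>CC(=O)O[C@H:5]1[CH2:8][C@@H:2]2COC[C@H:3]2[CH:1]=[CH:4]1`, and how high is its barrier?

C5 carries the acetoxy group through its oxygen, and it is double-bonded to C4. C4 and C1 are joined by a single bond, and C1 is double-bonded to C3. A chain of methylene, ether oxygen and methylene joins C3 to C2, and C2 is double-bonded to the terminal methylene carbon C8. Two bonds form, C3-C2 and C5-C8. C1-C4 rises to a double bond, while C3-C1, C4-C5 and C2-C8 each drop to a single bond. The product holds a six-membered carbon ring fused to a five-membered ring that contains the ether oxygen.

The step drawn here, read from left to right, is an intramolecular Diels-Alder reaction.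

From the structures one would expect the two new bonds to differ. The forecaster reasoned that the acetoxy group would make C5 the less reactive end of the diene. The forecaster argued that the short tether would pull C3 and C2 close to each other. The forecaster concluded that C3-C2 would form ahead of C5-C8. The path was expected to run in one stage with no intermediate. The forecaster thought that the unactivated vinyl group would call for considerable bond development at the transition state. A central transition state was expected. The forecaster judged the height of the barrier from the short tether and the unactivated alkene.

What follows is electronic energy at B3LYP-D3(BJ)/def2-SVP in the gas phase, with each barrier counted from the minimum at the reactant end of the path, wherever nothing else is named. Bond orders are Wiberg bond orders in the IAO basis and charges are IAO charges.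

The atoms to watch are C3 with C2 and C5 with C8. 4% into the stretch of the path in which the bonds change, the electronic energy at B3LYP-D3(BJ)/def2-SVP in the gas phase stands at 9.1 kcal/mol above the minimum at the reactant end of the path; C3-C2 is 2.59 Å long (bond order 0.07), C5-C8 is 2.72 Å long (0.06).

Where does the transition state lie? The transition state comes at 46% of the stretch of the path in which the bonds change. The blind forecast that the transition state would be central does not hold: early or late is judged here by the bond orders: on average the two forming bonds have come 35% of their way at the transition state (early under 40%, late over 60%), which makes it early; the place on the way, in per cent of the stretch, is a second measure.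

Do C3-C2 and C5-C8 change together or one after the other? C3-C2 and C5-C8 are about equally far along at the transition state. C3-C2 reaches half of its change at 54% of the stretch of the path in which the bonds change. C5-C8 reaches half of its change at 56% of that stretch. For the sequence of the two bonds, the blind forecast that C3-C2 would change before C5-C8 along the path stays open: the calculation does not settle it. Regarding the overall form of the path, the forecast that the path would run in one stage holds: the path has a single stage.

The height of the transition state is next. The calculation gives a barrier of 21.2 kcal/mol in electronic energy above the minimum at the reactant end of the path at ωB97M-V/def2-TZVP//B3LYP-D3(BJ)/def2-SVP in the gas phase. The computed path has a barrier of 16.9 kcal/mol in electronic energy above the minimum at the reactant end of the path at B3LYP-D3(BJ)/def2-SVP in the gas phase. The blind forecast of 25.0 kcal/mol for the barrier in electronic energy above the minimum at the reactant end of the path at B3LYP-D3(BJ)/def2-SVP in the gas phase turned out 8.1 kcal/mol too high.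

The two bonds to read again are C3-C2 and C5-C8. 97% into the stretch of the path in which the bonds change, the electronic energy at B3LYP-D3(BJ)/def2-SVP in the gas phase stands at 21.7 kcal/mol below the minimum at the reactant end of the path; C3-C2 is 1.61 Å long (bond order 0.92), C5-C8 is 1.73 Å long (0.92). The path goes on beyond the point at 97% of that stretch: the energy there is still 14.5 kcal/mol above the minimum at the product end of the path. The step has a reaction energy that comes to -36.2 kcal/mol in electronic energy between the minima at the two ends of the path at B3LYP-D3(BJ)/def2-SVP in the gas phase.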